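`c1ccc(C)c(c1)C[N:6]1CCCN(c2c(c(=O)[nH]nc2)Br)CC1.[CH3:5][Br:3]`

Two bonds are at stake, N6-C5 to be made and C5-Br3 to be broken, in the step drawn as `c1ccc(C)c(c1)C[N:6]1CCCN(c2c(c(=O)[nH]nc2)Br)CC1.[CH3:5][Br:3]>>Cc1ccccc1C[N@+:6]1([CH3:5])CCCN(c2cn[nH]c(=O)c2Br)CC1.[Br-:3]`. On the left N6 is a neutral ring nitrogen bonded to three carbons, and C5 is the methyl carbon of the bromomethane. On the right N6 is bonded to four carbons and carries a positive formal charge, while Br3 stands alone as an anion. The change drawn is a displacement of halide from an alkyl halide by a tertiary amine.

What has to be known before anyone quotes a height for this step? Which kind of energy is meant? What serves as the zero? Is one number enough?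

Take the plainest case first: barriers start from the separated molecules, in gas-phase electronic energy, unless noted. Energies and structures stem from the neural network potential OrbMol v2. For this step the calculation yields a barrier of 23.5 kcal/mol, in electronic energy, above the isolated molecules. The path began from a single initial conformer.

What becomes of that number once the vibrations are counted? The free energy here treats low modes after Grimme: the entropy of each vibration lies between that of a harmonic oscillator and that of a free rotor, and the softer the vibration, the closer it comes to the rotor, while zero-point energy and enthalpy stay harmonic. On the scale of free energy (298 K, 1 atm, Grimme's treatment of low modes), the barrier from the separate molecules is 14.0 kcal/mol higher than in electronic energy. On that reckoning the step has a barrier of 37.5 kcal/mol, in free energy, above the separated molecules.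

Which zero, then? The substrate and the bromomethane can be counted apart or as one pair in contact. Counting from the complex of the two partners instead of the isolated molecules adds 5.4 kcal/mol to the electronic barrier. The pair faces a barrier of 28.9 kcal/mol, in electronic energy, above the complex of the two partners. In free energy the same pair faces a barrier of 30.9 kcal/mol, in free energy, above the partners' complex. The potential mimics ωB97M-V with def2-TZVPD.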